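The case is this pyridine diester: `COC(=O)c1nc(C(=O)OC)[c:3]([CH3:4])[c:9](-[c:6]2[c:5]([Br:8])ccc[cH:7]2)[c:1]1[NH:2]C(C)=O`. From the methyl ester at the head of the drawing, the path enters the pyridine ring, crosses the ring nitrogen past another methyl ester, and arrives at C9, which holds the aryl ring through C9-C6. Around C9-C6, C3 bears a methyl group, C1 bears a nitrogen substituent, C7 bears a hydrogen and C5 bears a bromine. At C1 that substituent is an acetamido group, with N2 as its nitrogen. The step is a rotation around the bond linking two aromatic rings, through the flat form. Going through the plane brings C1 past C7 and C3 past C5. The source of energies and coordinates is a neural network potential, OrbMol v2.

The forecaster began from C9, flanked by the methyl-bearing C3 and the acetamido-bearing C1, and noted that the other ring offered only the bromine on C5 against the mere H7 on C7. With both neighbours of C9 bulky, it judged that conjugation between the rings could not compete with steric repulsion, and it placed the minimum near perpendicular, a little off square as the bromine side and the hydrogen side were unequal. It took the acetamido group to lie turned out of the pyridine plane, perhaps touching the face of the aryl ring weakly. In the flat form it saw the methyl on C3 passing the bromine on C5 as the worst contact, while N2 passed only the small H7. The ester next to C3 was held to stop the methyl from bending away, and the ester next to C1 to hinder the acetamido group. Bent exocyclic bonds, widened angles at C9 and C6, puckered rings and a rotated amide were allowed some relief, yet it still foresaw a high barrier, in the range of stable atropisomers.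

The potential approximates ωB97M-V/def2-TZVPD. The calculation followed the turn from start to finish. The twist of one ring against the other is about 75° at the outset, 16° at the top and about 70° at the finish. The forecast of 83° for the twist at the start was about 8° too wide. The torsion C1-C9-C6-C5 measures 170° at the top. Where C1 passes C7, N2···H7 closes to 2.20 Å at the top. On the edge where C3 faces C5, the closest contact at the top is H4···Br8 at 2.60 Å. The angle C9-C6-C7 reads 114° at the top, against 120° at the outset and 119° at the finish. At the top C9-C6 reads 1.51 Å; it is 1.49 Å at the outset and 1.49 Å at the finish. Numbers mean gas-phase electronic energy, counted from the starting minimum. The passage has a barrier of 39.6 kcal/mol. The path was followed from one starting conformer. On the barrier the forecaster offered 30.0 kcal/mol, which is 9.6 kcal/mol too low. End minus start comes to 0.9 kcal/mol, and the two count as level. Only this passage was computed, not the one that brings C1 past C5.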